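In the diene `[CH2:6]=[CH:1]/[CH:2]=[CH:8]/C(C)=O`, an acetyl group sits directly on C8, at one end of the four-carbon chain that runs C8, C2, C1, C6. The carbonyl carbon of that group is attached to C8 and carries a methyl group. C2 and C1, the two inner atoms of the chain, each bear one hydrogen, and C6, at the other end, is a methylene end with no substituent. The second molecule is acrolein, `C=C[CH:4]=[O:3]`, an aldehyde whose carbonyl group consists of C4 and O3. C4 bears one hydrogen and a vinyl group, and O3 carries no substituent. The double bond of the vinyl group and the carbonyl group of the acetyl substituent stand outside the bonds that change. With labels on the reacting atoms, the reaction is written `CC(=O)/[CH:8]=[CH:2]/[CH:1]=[CH2:6].C=C[CH:4]=[O:3]>>C=C[C@H:4]1[C@H:8](C(C)=O)[CH:2]=[CH:1][CH2:6][O:3]1`. Two bonds form: C8-C4 joins the acetyl-bearing end of the diene to the aldehyde carbon, and C6-O3 joins the methylene end to the aldehyde oxygen. In the same step, C2-C1 rises to a double bond, C8-C2 drops to a single bond, C1-C6 drops to a single bond, and C4-O3 drops to a single bond. At the transition state the reacting atoms form a ring of six atoms, on the exo approach and with the diene s-cis. The product `C=C[C@@H:4]1[O:3][CH2:6][CH:1]=[CH:2][C@H:8]1C(C)=O` is a dihydropyran, a six-membered ring of five carbons and one oxygen, in the order O3, C4, C8, C2, C1, C6. The ring holds one carbon-carbon double bond, between C2 and C1. The vinyl group ends up on C4, which is bonded to the ring oxygen O3 and to C8. The acetyl group stays on C8, so the two groups stand on neighbouring ring atoms. C6 is a ring methylene between O3 and C1. C4 and C8 each carry one hydrogen and are the two stereocentres of the product as drawn. For this reaction's class there is a card, counted over 36 reactions that we computed ourselves; as drawn, each is a hetero-Diels-Alder reaction of a diene with a heterodienophile, and each has a path that joins its two ends; all of them are computed here along the path that takes the exo approach, and pair butadiene or a 1-substituted open-chain diene with an aliphatic aldehyde. The level is ωB97M-V/def2-TZVP//B3LYP-D3(BJ)/def2-SVP in the gas phase, the energies are electronic, and a barrier counts from the separated molecules. Eight of ten barriers of the card lie between 21.1 kcal/mol and 30.8 kcal/mol; the median is 27.4 kcal/mol. With each member left out in turn, the median of the others misses its barrier by 2.8 kcal/mol on the mean and comes within two kcal/mol for 50% of them. Left out in its turn, this reaction is given 27.5 kcal/mol. Calculated, the barrier is 26.3 kcal/mol. That lies inside the span of the card's middle eight tenths. At 1.2 kcal/mol too high, the estimate's miss is smaller than the card's mean error of 2.8 kcal/mol. At the saddle point, C8-C4 measures 2.00 Å to 2.19 Å in eight of ten of the card's reactions, 2.08 Å by the card's estimate and 2.29 Å in the calculation; C6-O3 measures 1.87 Å to 2.05 Å in eight of ten of the card's reactions, 1.99 Å by the card's estimate and 1.82 Å in the calculation. Judged by how far the bond changes have come, the transition state is central.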